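Student: When someone quotes "the barrier" of a step, which number do they mean, and can one saddle point really have several?

Tutor: It can, and one step will let us see how. Start with the drawing: `COc1ccc([C:8](=O)[O:3][N-:5][C:7](=O)[CH3:4])cc1>>COc1ccc([C:8](=O)[O-:3])cc1.O=[C:7]=[N:5][CH3:4]`. N5 carries the negative charge and has two neighbours. One is O3, which bears the carbonyl carbon C8 and, through it, a benzene ring with a methoxy group. The other is C7, a carbonyl carbon that holds the methyl carbon C4. On the right of the arrow, C8 and O3 stand in a carboxylate ion, and N5 sits between C4 and C7 in a small neutral molecule. The step drawn here, read from left to right, is a Lossen rearrangement of an O-acyl hydroxamate anion to an isocyanate and a carboxylate ion. Reading the labels across the arrow, C4-N5 forms, C4-C7 breaks, N5-O3 breaks, and C7-N5 rises to a double bond. So the methyl group has moved from C7 to N5.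

Three questions are open. How high is the saddle point of this step above its reactant? What becomes of that height when the very same geometries go to other levels? And where does the path end?

Before any number, the terms have to be fixed. Unless something else is named, an energy here is an electronic energy at ωB97M-V/def2-TZVP on geometries from B3LYP-D3(BJ)/ma-def2-SVP (with p functions on hydrogen) in a conductor-like polarizable continuum model of water, and a barrier is counted from the reactant at its lowest located minimum; the geometries were optimised in that medium too. On those terms, this step has a 29.7 kcal/mol barrier in electronic energy above the reactant at its lowest located minimum at ωB97M-V/def2-TZVP//B3LYP-D3(BJ)/ma-def2-SVP (with p functions on hydrogen) in a conductor-like polarizable continuum model of water.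

Your several numbers appear as soon as the level is varied on those fixed structures, and each is a correct quote for one saddle point, provided its level is named beside it. The barrier in electronic energy above the reactant at its lowest located minimum in a conductor-like polarizable continuum model of water, always with the saddle point and the minima on both sides as optimised at B3LYP-D3(BJ)/ma-def2-SVP (with p functions on hydrogen), comes to 28.7 kcal/mol at B3LYP-D3(BJ)/ma-def2-SVP (with p functions on hydrogen), 25.3 kcal/mol at B3LYP-D3(BJ)/def2-TZVP, 29.4 kcal/mol at PBE0-D3(BJ)/def2-TZVP, 29.5 kcal/mol at ωB97X-D/def2-TZVP and 29.7 kcal/mol at ωB97M-V/def2-TZVP. The first entry belongs to the level that produced the geometries.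

Last, where the step leads. The path has a reaction energy in electronic energy between the minima at the two ends of the path at ωB97M-V/def2-TZVP//B3LYP-D3(BJ)/ma-def2-SVP (with p functions on hydrogen) in a conductor-like polarizable continuum model of water that comes to -30.2 kcal/mol. The level of the geometries has a reaction energy in electronic energy between the minima at the two ends of the path at B3LYP-D3(BJ)/ma-def2-SVP (with p functions on hydrogen) in a conductor-like polarizable continuum model of water that comes to -34.5 kcal/mol.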